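The forecaster thought first of a mismatch between two molecules that both looked electron-rich. Here they are, in the reaction as drawn: `C=C/[CH:9]=[N+:3](\C)[CH2-:2].CO[CH:6]=[CH2:4]>>C=C[C@@H:9]1[N:3](C)[CH2:2][C@H:6](OC)[CH2:4]1`. The step drawn here, read from left to right, is a 1,3-dipolar cycloaddition of an azomethine ylide to an alkene. Partner A is `C=C/[CH:9]=[N+:3](/[CH2-:2])C`, which bears C2, N3 and C9, and partner B is `[CH2:4]=[CH:6]OC`, which bears C4 and C6.

Reading the drawing costs nothing. C2 is a methylene end with the formal negative charge, N3 carries the formal positive charge and a methyl group, and C9 carries a vinyl group. C6 carries the methoxy group, and C4 is the methylene end of the double bond. Two bonds form, C9-C4 and C2-C6, and the product is a ring of five atoms that holds N3. C9-N3 drops to a single bond, and so does C4-C6.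

What comes next? How high is the barrier, how long are the two new contacts, and where on the path does the transition state sit? The forecaster judged the dipole to be a nucleophilic one and the alkene to be electron-rich as well. Neither partner should offer the other a low-lying empty orbital, so the barrier should stand higher than with an electron-poor alkene. The vinyl group on C9 should stabilize the dipole slightly, and disrupting that delocalized system should cost more. The forecaster concluded that these effects would show in a real barrier.

The two new bonds were expected to differ. The methoxy group should make C4 the nucleophilic end of the alkene, and C6 should be the end that tolerates positive charge. The forecaster reasoned that C4 would reach toward the more electrophilic carbon C9. C9-C4 should therefore be the shorter and more developed bond, and C2-C6 should lag, since C6 would prefer to stay trigonal and cationic as long as possible. The forecaster reasoned that partial bond formation and an exothermic ring closure would put the transition state early.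

Is there a saddle point to speak of at all? The calculation locates a transition state with a single imaginary frequency of 379i cm-1. Along the path the bonds change in one stage. Which motion crosses it? In that mode, C9-C4 makes up 38% of the stretching of the two forming bonds in the imaginary mode, and C2-C6 makes up 62% of the stretching of the two forming bonds in the imaginary mode.

How high does this point stand? Here the level is ωB97M-V/def2-TZVP//B3LYP-D3(BJ)/def2-SVP in the gas phase, energies are told in electronic energy and a barrier is measured from the complex of the two partners, save where something else is named. The calculation arrives at a barrier that comes to 7.2 kcal/mol above the complex of the two partners, in electronic energy at ωB97M-V/def2-TZVP//B3LYP-D3(BJ)/def2-SVP in the gas phase. The blind forecast of 14.0 kcal/mol for the barrier in electronic energy above the complex of the two partners at ωB97M-V/def2-TZVP//B3LYP-D3(BJ)/def2-SVP in the gas phase came out 6.8 kcal/mol too high.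

What does each partner spend in reaching that point? The electronic distortion energy of partner A at B3LYP-D3(BJ)/def2-SVP in the gas phase, 8.4 kcal/mol, and that of partner B, 9.0 kcal/mol, are about the same. Set against those costs is an electronic interaction energy of -15.8 kcal/mol between the two distorted partners at the transition state at B3LYP-D3(BJ)/def2-SVP in the gas phase. At the other end of the path stands a reaction energy that comes to -57.8 kcal/mol between the minima at the two ends of the path, in electronic energy at ωB97M-V/def2-TZVP//B3LYP-D3(BJ)/def2-SVP in the gas phase.

Now the geometry. What separates C9 and C4 at the saddle point? The optimised structure has C9-C4 measuring 2.43 Å at the transition state. The forecast of 2.20 Å for C9-C4 came out 0.23 Å too short. And the contact between C2 and C6? Here the same structure has C2-C6 measuring 2.33 Å. The forecast of 2.50 Å for C2-C6 came out 0.17 Å too long. What are these lengths to be held against? The closed ring has C9-C4 measuring 1.56 Å at the product end of the path and C2-C6 measuring 1.55 Å.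

How far along the path is the saddle point? That takes bond orders. Bond orders are Wiberg bond orders in the IAO basis and charges are IAO charges, at B3LYP-D3(BJ)/def2-SVP. The two new contacts show C9-C4 with a bond order of 0.26 at the transition state and C2-C6 with a bond order of 0.31. Among the bonds already in place stand C9-N3 with a bond order of 1.28, N3-C2 with a bond order of 1.27 and C4-C6 with a bond order of 1.57. Put as a share of the whole change, C9-C4 stands at 26% of its change in bond order, and C2-C6 stands at 31% of its change in bond order. On average the two forming bonds stand at 28% of their change in bond order. The blind forecast that the transition state would be early holds: the transition state is early.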